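`COc1ccc(-c2ccnc3c(C(=O)c4cccs4)cnn23)[c:4]c1N(C[CH:2]=[CH2:9])C(=O)CC(C)C`

Start with C2-C4 and C9-C2 in the reaction as drawn, `COc1ccc(-c2ccnc3c(C(=O)c4cccs4)cnn23)[c:4]c1N(C[CH:2]=[CH2:9])C(=O)CC(C)C>>COc1ccc(-c2ccnc3c(C(=O)c4cccs4)cnn23)[c:4]2c1N(C(=O)CC(C)C)C[C@H:2]2[CH2:9]`. C2-C4 is a new bond between the aryl carbon C4 and the inner carbon of the allyl group. C9-C2, a double bond on the left, becomes a single bond on the right. No bond is drawn as breaking outright. The drawing shows a closure of a five-membered ring by an aryl radical on an allyl group.

Which groups sit next to the reacting atoms? C4 is the open carbon of the benzene ring. One neighbour on that ring bears the fused heteroaromatic system with its thienyl ketone, and the other bears the nitrogen. That nitrogen holds the allyl group through its methylene, and it also holds an acyl group, making it an amide nitrogen. The methoxy group stands on the next ring carbon along. C2 carries one hydrogen, that methylene and C9, while C9 is the terminal methylene carbon. On the right, C9 is the open carbon, hanging off the new ring.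

How close do C2 and C4 stand at the transition state, and how far has C9-C2 stretched there? The reactant has a C9-C2 length of 1.32 Å at the reactant end of the path. The saddle point has C2-C4 measuring 2.29 Å in the transition state and C9-C2 measuring 1.35 Å in the transition state. The product has a C2-C4 separation of 1.52 Å at the end of the path and C9-C2 measuring 1.48 Å at the end of the path.

For the energies, counting starts at the minimum on the reactant side, in gas-phase electronic energy. The geometries and energies were produced by OrbMol v2, which is a neural network potential. How large is the barrier? The computation returns a 2.7 kcal/mol barrier. And what is the balance of the whole step? The step closes with a reaction energy of -32.8 kcal/mol from start to end of the path. One starting conformer underlies the barrier. The potential imitates ωB97M-V/def2-TZVPD.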